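`C[Si](C)(C)C[C:4](/[CH:3]=[N:9]/C)=[N+:7]=[N-:2]`

What has to be made and what has to be broken here, and does N9 end up bonded to N2? Read it off the reaction as drawn: `C[Si](C)(C)C[C:4](/[CH:3]=[N:9]/C)=[N+:7]=[N-:2]>>C[Si](C)(C)C[c:4]1[cH:3][n:9](C)[n:2][n:7]1`. As drawn, from left to right, this step is a ring closure of an alpha-diazoimine to a 1,2,3-triazole.

Start with the reactant, an open chain that runs N9, C3, C4, N7, N2. N9 carries a methyl group and is double-bonded to C3, which carries one hydrogen. C3 is singly bonded to C4. And what does C4 carry? It bears a trimethylsilylmethyl group and the diazo unit: C4 is double-bonded to N7, and N7 is double-bonded to the terminal N2, with a formal positive charge on N7 and a formal negative charge on N2. Which bond is new, then? You form N9-N2, and no bond breaks. That closes a five-membered ring of three nitrogens and two carbons. Write the ring with alternating bonds and you see that N9-C3 and C4-N7 drop to single bonds and C3-C4 rises to a double bond. N9 now bears the methyl group, C3 and N2.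

Both barriers are electronic energies in the gas phase, counted from the reactant at its lowest located minimum, on geometries from B3LYP-D3(BJ)/def2-SVP. This step's barrier reads 11.0 kcal/mol at B3LYP-D3(BJ)/def2-SVP and 11.6 kcal/mol at B3LYP-D3(BJ)/def2-TZVP, a move by +0.6 kcal/mol. Of its class 80 steps are computed alike: for them that move has a median of +1.0 kcal/mol, and eight of ten lie between +0.5 kcal/mol and +1.3 kcal/mol: this step lies inside that span. For a next step of this class computed alike, add the class's median to its barrier at B3LYP-D3(BJ)/def2-SVP and allow 0.5 kcal/mol either way for the barrier at B3LYP-D3(BJ)/def2-TZVP: eight of ten or more of the counted steps lay inside. 0.6 kcal/mol is this step's miss with nothing added, 0.4 kcal/mol its miss with the median added (11.0 kcal/mol gives 12.0 kcal/mol, against 11.6 kcal/mol at B3LYP-D3(BJ)/def2-TZVP); the second is within the allowance. This step belongs to the 80 steps counted.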